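One bond forms and one breaks outright in `CC[C:8](=[O:9])/[C:6](c1ccccn1)=[C:2](/C)[O:7][SiH3:4]>>CC/[C:8]([O:9][SiH3:4])=[C:6](\c1ccccn1)[C:2](C)=[O:7]`: O9-Si4 forms and O7-Si4 breaks. The silyl group leaves the oxygen on C2 and ends on the oxygen on C8. In the reactant, O7 is a singly bonded oxygen between C2 and Si4, while O9 is the carbonyl oxygen of C8, with no bond to silicon. C2 and C6 are joined by a double bond and C6 and C8 by a single bond, so the chain O7, C2, C6, C8, O9 links the two oxygens through three carbons.

That chain carries the remaining changes. C8-C6 rises to a double bond and C6-C2 drops to a single bond. C2-O7 rises to a double bond and O9-C8 drops to a single bond. In the product, C2 is the carbonyl carbon, O7 is its carbonyl oxygen, and O9 is the oxygen between C8 and Si4. The ethyl group on C8, the methyl group on C2 and the pyridine ring on C6 are carried through as drawn, and the pyridine nitrogen has no bond to silicon in either structure. C8 and C2 bear different groups, so reactant and product are two different molecules, related by the passage of the silyl group from one oxygen to the other. Both are neutral, and neither carries a formal charge on any atom as drawn.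

The drawn structures give the list of bonds; they leave open the energy of passing between the two. The question is how high the saddle point stands above the reactant end of the path.

Energies are electronic, at B3LYP-D3(BJ)/def2-SVP; the barrier is counted from the minimum at the reactant end of the path; each number in a solvent rests on single points at the gas-phase geometries and is set against the gas phase; 0.5 kcal/mol or less counts as about the same. In the calculation, the transfer of Si4 from O7 to O9 has a barrier of 3.3 kcal/mol in the gas phase. With the conductor-like model, acetonitrile lowers the barrier by 0.8 kcal/mol; toluene lowers it by 0.4 kcal/mol: the second counts as about the same as in the gas phase. With SMD, acetonitrile lowers the barrier by 1.0 kcal/mol; toluene lowers it by 0.4 kcal/mol: the second counts as about the same as in the gas phase. Which of the two continuum models is used, the conductor-like one or SMD, moves the barrier by no more than 0.5 kcal/mol for either solvent. Charges are IAO charges. The labelled atoms are, as drawn, the silicon Si4, the oxygens O7 and O9, and the carbons C2, C6 and C8: at them O9-Si4 forms, O7-Si4 breaks, C8-C6 rises to a double bond, C2-O7 rises to a double bond, O9-C8 drops to a single bond and C6-C2 drops to a single bond. The labelled atoms bear about as much charge, whatever its sign, at the transition state as at the reactant end of the path. In every 100 steps computed alike whose labelled atoms bear about as much charge, signs aside, at the transition state, acetonitrile in the conductor-like model lowers the barrier in 46, raises it in 18 and leaves it about the same in 36: this step belongs to the 46 with the lower barrier; in SMD acetonitrile lowers this step's barrier.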